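How close did the blind forecast come on this step, item by item?

Let us begin with what the forecaster could see: the structures, the bonds that change, the level, the medium and what was asked. It could see no number from the calculation. So we should stand where it stood and read the step as drawn: `F[C@@H:5]1[CH2:8][C@H:3]2[CH:7]=[CH:1][C@@H:4]1[CH:6]=[CH:9]2>>F[CH:5]=[CH2:8].[cH:3]1[cH:7][cH:1][cH:4][cH:6][cH:9]1`.

Go through the labels slowly. C3 and C4 are the two bridgeheads, and three bridges of two carbons each join them. One bridge is C7 and C1, another is C9 and C6, and each of these has a double bond as drawn. The third bridge is saturated: C8 is a methylene carbon bonded to C3, and C5 carries the fluorine and is bonded to C4. Read from left to right, C3-C8 and C4-C5 break, and C5-C8 rises to a double bond, so C5 and C8 depart as fluoroethene. The six carbons C3, C7, C1, C4, C6 and C9 remain as the ring of benzene.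

The step drawn here, read from left to right, is a retro-Diels-Alder loss of an alkene from a bicyclooctadiene to an arene.

Now for the reasoning from the structures alone. The forecaster reasoned that forming the benzene ring would give the step a strong pull and bring the barrier down. It reasoned that stretching two carbon-carbon single bonds at once in a rigid cage should still leave a barrier to cross. It then guessed a number for that barrier.

The two breaking bonds differ in one respect. The fluorine stands on C5, one of the two departing carbons. The forecaster reasoned that this fluorine should polarize C4-C5 and that C5 would readily take on double-bond character. It expected the new double bond to gain from the lone pair of the fluorine. It therefore expected C4-C5 to be stretched further than C3-C8 at the transition state. The forecaster judged that the ring could flatten only once both bonds were stretched. It concluded that the transition state would be central.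

With those expectations on the table, we can turn to the calculation. The saddle point between the two ends of the path carries a single imaginary frequency of 588i cm-1.

Start with the bond to the methylene carbon. For C3-C8, the path opens with a C3-C8 distance of 1.57 Å at the reactant end of the path and passes through a C3-C8 distance of 2.09 Å at the transition state. The forecast of 2.15 Å for C3-C8 was 0.06 Å too long, which counts as a hit.

Now the bond to the fluorinated carbon. For C4-C5, the path opens with a C4-C5 distance of 1.56 Å at the reactant end of the path and passes through a C4-C5 distance of 2.11 Å at the transition state. The forecast of 2.30 Å for C4-C5 was 0.19 Å too long. Set side by side, C3-C8 at the transition state, 2.09 Å, and C4-C5, 2.11 Å, are about the same.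

Lengths are one measure of how far a bond has gone, and electrons give us a second one. Here by bond order is meant the Wiberg bond order in the IAO basis, by charge the IAO charge, at B3LYP-D3(BJ)/def2-SVP. The bond order of C3-C8 at the transition state, 0.49, and that of C4-C5, 0.45, are about the same. C3-C8 has covered 49% of the way to its product bond order at the transition state, and C4-C5 has covered 53% of the way to its product bond order. On average the two breaking bonds stand at 51% of their change in bond order. The blind forecast that the transition state would be central holds: this is a central transition state.

Let us stay with this structure a moment. C4-C5 and C3-C8 are about equally far along at the transition state, and the structure has a synchronicity of 0.97 at the transition state. In the motion across the saddle, of the stretching of the two breaking bonds in the imaginary mode, C3-C8 makes up 50%. Following the whole path, along the path C4-C5 and C3-C8 change together, and the path runs in one stage. The departing unit shows a bond order of 1.39 for C5-C8 at the transition state. The carbons on their way to benzene show a bond order of 1.19 for C3-C7 and a bond order of 1.68 for C7-C1.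

That leaves the height of the climb, and here the convention matters: energies are given in free energy (harmonic, 1 M) at ωB97M-V/def2-TZVP//B3LYP-D3(BJ)/def2-SVP in the gas phase, unless something else is named, and a barrier is counted from the minimum at the reactant end of the path. The step as a whole comes with a -9.0 kcal/mol reaction energy in free energy (harmonic, 1 M) between the minima at the two ends of the path at ωB97M-V/def2-TZVP//B3LYP-D3(BJ)/def2-SVP in the gas phase.

Does a surrounding medium move the climb? Going from the gas phase to the SMD (solvation model based on density) continuum model of acetonitrile at B3LYP-D3(BJ)/def2-SVP, in electronic energy, moves the barrier, counted from the reactant at its lowest located minimum, by 0.6 kcal/mol, which counts as about the same. Going from the gas phase to the SMD (solvation model based on density) continuum model of toluene at B3LYP-D3(BJ)/def2-SVP, in electronic energy, moves the barrier, counted from the reactant at its lowest located minimum, by 0.6 kcal/mol, which counts as about the same.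

Last comes the barrier itself, across several methods. With the saddle point and the minima on both sides kept as optimised at B3LYP-D3(BJ)/def2-SVP, the barrier in free energy (harmonic, 1 M) above the minimum at the reactant end of the path in the gas phase comes to 28.6 kcal/mol at B3LYP-D3(BJ)/def2-SVP, 28.7 kcal/mol at B3LYP-D3(BJ)/6-31G(d), 26.7 kcal/mol at B3LYP-D3(BJ)/def2-TZVP, 34.7 kcal/mol at M06-2X/6-31G(d) and 36.0 kcal/mol at ωB97M-V/def2-TZVP. The blind forecast of 32.0 kcal/mol for the barrier in free energy (harmonic, 1 M) above the minimum at the reactant end of the path at ωB97M-V/def2-TZVP//B3LYP-D3(BJ)/def2-SVP in the gas phase was 4.0 kcal/mol too low.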